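The bonds to be made and broken, named by their atom labels, are read from the reaction as drawn: `C[C:5]#[N+:9][CH2-:1].CC(C)(C)[C:3]#[C:8]C>>CC(C)(C)[C:3]1=[C:8](C)[C:5](C)=[N:9][CH2:1]1`. The step drawn here, read from left to right, is a 1,3-dipolar cycloaddition of a nitrile ylide to an alkyne. Two bonds form in this drawing, C5-C8 and C1-C3, and each of them links a carbon of one molecule to a carbon of the other. The drawing marks none as broken outright: the atoms that stay bonded to each other stay so, and what alters is how some of those links are drawn. The nitrile ylide `C[C:5]#[N+:9][CH2-:1]` is an open chain of four heavy atoms: a methyl carbon, C5, N9 and C1. C5 carries that methyl group and is drawn with a triple bond to N9. N9 carries the formal positive charge and has no substituent beyond its two chain neighbours. C1, the methylene end of the chain, carries the formal negative charge and two hydrogens. The alkyne `CC(C)(C)[C:3]#[C:8]C` has its triple bond between C3 and C8, and its two ends differ as drawn: C3 bears a tert-butyl group, whose central carbon has three methyl groups on it, and C8 bears a methyl group. The pairing of ends is fixed by the labels: C1 meets C3, the carbon with the tert-butyl group, and C5 meets C8, so that a methyl-bearing carbon of the ylide is linked to the methyl-bearing carbon of the alkyne. The product `CC(C)(C)[C:3]1=[C:8](C)[C:5](C)=[N:9][CH2:1]1` is a neutral five-membered ring, and its ring atoms run C1, N9, C5, C8, C3 and back to C1. C8-C3, a triple bond in the alkyne, is drawn there as a double bond. The carbon-nitrogen triple bond of the ylide is likewise drawn there as a double bond, and the two formal charges are gone. Three neighbouring ring carbons now carry groups: the tert-butyl group on C3, a methyl group on C8 and a methyl group on C5. C1 stands between N9 and C3 with its two hydrogens, and N9 has no substituent outside the ring. Counted from the complex of the two partners, the energies are electronic, at B3LYP-D3(BJ)/def2-SVP in the gas phase; how far a bond has come is measured by the share made of its change in Wiberg bond order from end to end of the path. This step's barrier is 16.0 kcal/mol and its reaction energy -82.2 kcal/mol. At the saddle point C5-C8 measures 2.42 Å (bond order 0.20) and C1-C3 measures 2.62 Å (bond order 0.19). 19%: so far, on the mean, the two forming bonds have come at the saddle point; over 207 steps of the class, computed alike, the median is 19%, and the middle eight tenths run from 16% to 20%: this step lies at that median. These steps split at their median reaction energy, -86.8 kcal/mol: the more downhill half has its saddle points at a median of 18%, the other half at 19%: within a point of each other: in this class the two halves do not part; this step is of the less downhill half. Its class beside two others computed alike, in the order of their median reaction energies; each gives that median and the median of how far the bonds have come at the saddle points: this step's own class, 207 steps: -86.8 kcal/mol, 19%; 35 steps of the kind a haloboration of an alkyne, boron and the halogen adding to one side over four centres: -12.2 kcal/mol, 41%; 147 steps of the kind a Nazarov cyclisation: -5.0 kcal/mol, 41%. Eight of ten or more of the steps of this step's class keep within 3 points of its median; allow for as much on a next step of the class.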